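`C1CC1/[CH:4]=[S+:7]/[O-:1].FC(F)(F)[C:3]#[CH:2]`

On C4 of `C1CC1/[CH:4]=[S+:7]/[O-:1]` sit one hydrogen and a cyclopropyl group, and C4 is drawn with a double bond to S7. S7 carries a formal positive charge and holds O1, which carries a formal negative charge. Across the double bond, the cyclopropyl group stands trans to O1. S7 bears no other group, and O1 ends the chain. This molecule therefore offers three atoms in a row, C4, S7 and O1, with a carbon at one end and an oxygen at the other. Its partner is `FC(F)(F)[C:3]#[CH:2]`, an alkyne with a hydrogen on one end of the triple bond. C2 is that end carbon and bears the hydrogen. C3 is the inner carbon and bears the trifluoromethyl group.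

The whole change, as drawn, is `C1CC1/[CH:4]=[S+:7]/[O-:1].FC(F)(F)[C:3]#[CH:2]>>FC(F)(F)[C:3]1=[CH:2][O:1][S:7][C@@H:4]1C1CC1`. Two new bonds form in this one step: C4-C3 and O1-C2. In the same step C4-S7 drops to a single bond, and the triple bond C3-C2 becomes a double bond. At the transition state, C4, S7, O1, C2 and C3 form a ring of five atoms.

The product is `FC(F)(F)[C:3]1=[CH:2][O:1][S:7][C@@H:4]1C1CC1`, a neutral molecule with a five-membered ring that reads C3, C2, O1, S7, C4 on the way round. The formal charges on S7 and O1 are gone. C3 keeps the trifluoromethyl group and C2 keeps its hydrogen, and these two carbons carry the one double bond of the ring. C4 keeps its hydrogen and its intact cyclopropyl group. It is now a ring carbon with four single bonds, and it is a stereocentre, drawn with one definite configuration. S7 stands between O1 and C4 and bears no group of its own.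

This reaction's class has a card, which rests on 49 reactions of our own computing; each is, as drawn, a 1,3-dipolar cycloaddition of a sulfine (a thiocarbonyl oxide) to an alkyne, and has a path that joins its two ends; all of them are computed here along the path that bonds the substituted carbon of the alkyne to the carbon end of the dipole, and vary in the group trans to the oxygen on the thiocarbonyl S-oxide's hydrogen-bearing carbon and in the group on the triple bond. At ωB97M-V/def2-TZVP//B3LYP-D3(BJ)/def2-SVP in the gas phase, all energies are electronic; a barrier counts from the separated molecules. The card's barriers have a median of 16.8 kcal/mol; eight of ten lie between 14.8 kcal/mol and 23.4 kcal/mol. As an estimate for a member left out, the median of the others has a mean absolute error of 2.6 kcal/mol; for 53% of the members it lies within two kcal/mol. For this reaction the estimate, the median of the other members, is 16.9 kcal/mol. Calculated, the barrier is 16.5 kcal/mol. Among the card's barriers this one lies inside the span that holds eight of ten. The estimate came out 0.4 kcal/mol too high, a miss smaller than the card's mean error of 2.6 kcal/mol. At the saddle point, C4-C3 measures 2.29 Å to 2.43 Å in eight of ten of the card's reactions, 2.35 Å by the card's estimate and 2.39 Å in the calculation; O1-C2 measures 1.92 Å to 2.09 Å in eight of ten of the card's reactions, 2.02 Å by the card's estimate and 2.00 Å in the calculation. The saddle point is early, judged by how far the bond changes have come.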